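`C[C:9](Cl)=[C:8]=O.O=[C:2]=[CH:4]Br`

A methyl group and a chlorine atom sit on C9, and a bromine atom and a hydrogen atom sit on C4, in the reaction as drawn: `C[C:9](Cl)=[C:8]=O.O=[C:2]=[CH:4]Br>>C[C@:9]1(Cl)[C:8](=O)[C@H:4](Br)[C:2]1=O`.

As drawn, from left to right, this step is a [2+2] cycloaddition of two ketenes to a cyclobutane-1,3-dione.

Which molecule brings which atoms? The molecule `C[C:9](Cl)=[C:8]=O` brings C9 and C8. C9 is double-bonded to C8, and C8 carries one doubly bonded oxygen atom and no other group. The molecule `O=[C:2]=[CH:4]Br` brings C4 and C2. C4 is double-bonded to C2, and C2 likewise carries one doubly bonded oxygen atom and no other group. Each molecule holds a chain of three atoms, carbon, carbon, oxygen, joined by two double bonds.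

How do the two substituted ends differ? C9 carries a carbon substituent and a chlorine atom, and it holds no hydrogen. C4 carries a hydrogen atom and a bromine atom, and it holds no carbon substituent.

Which bonds change? Two new carbon-carbon bonds link the molecules. C9-C2 forms: the carbon with the methyl group and the chlorine atom binds the oxygen-bearing carbon of the bromine-bearing ketene. C8-C4 forms: the oxygen-bearing carbon of the chlorine-bearing ketene binds the carbon with the bromine atom. Each new bond joins a carbon with an oxygen atom to a carbon with a halogen atom. C9-C8 drops to a single bond, and C4-C2 drops to a single bond.

What is new in the product? The molecule `C[C@:9]1(Cl)[C:8](=O)[C@H:4](Br)[C:2]1=O` has a four-membered ring of carbon atoms, in the order C9, C8, C4, C2. C8 and C2 are now ring ketone carbons, each bearing its oxygen atom. C9 and C4 are now drawn as stereocentres, each with a defined configuration.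

B3LYP-D3(BJ)/def2-SVP, gas phase, for energies, geometries and harmonic frequencies alike; in this class two molecules meet at the saddle point, and both barriers count from the separated molecules. The energy that vibrations keep at absolute zero, the zero-point energy, differs between starting point and saddle point: that difference is added. In electronic energy 8.9 kcal/mol, with zero-point energy 9.8 kcal/mol: this reaction's correction comes to +0.9 kcal/mol. 99 reactions of the class are counted: their median correction is +1.2 kcal/mol, and four of five run from +0.7 kcal/mol to +1.7 kcal/mol. A margin of 0.5 kcal/mol around the electronic barrier plus 1.2 kcal/mol took in at least four in five of these reactions: keep it for a further reaction. Here: 8.9 kcal/mol plus 1.2 kcal/mol makes 10.1 kcal/mol, against 9.8 kcal/mol computed: 0.3 kcal/mol apart, inside the margin.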